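Question: in the step `CCC(=O)[N-:9][N+:5](C)=[CH2:8].CS[C:1]#[C:3]C>>CCC(=O)[N:9]1[N:5](C)[CH2:8][C:1](SC)=[C:3]1C`, which bonds have to be made, which have to lose bond order, between which labelled atoms, and what stands at those atoms on each side?

The step drawn here, read from left to right, is a 1,3-dipolar cycloaddition of an azomethine imine to an alkyne.

Answer: C8-C1 and N9-C3 are the two bonds to be made, and both are new on the product side. The drawing shows no bond lost outright: C8-N5, a double bond on the left, drops to a single bond, and C1-C3, a triple bond on the left, is a double bond on the right. The left side holds two molecules. In the azomethine imine `[CH2:8]=[N+:5](C)[N-:9]C(=O)CC`, N9 carries a formal negative charge and a propanoyl group, N5 carries a formal positive charge and a methyl group, and C8 is a methylene end with two hydrogens. The alkyne `C[C:3]#[C:1]SC` has a methylthio group on C1, the carbon that takes C8 as its partner, and a methyl group on C3, the carbon that takes N9. The right side holds one molecule, `CCC(=O)[N:9]1[C:3](C)=[C:1](SC)[CH2:8][N:5]1C`. The formal charges on N9 and N5 are gone there, and N9 is now an amide nitrogen. This molecule contains a five-membered ring with its two nitrogens side by side.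

The level is B3LYP-D3(BJ)/def2-SVP in the gas phase, for geometries and harmonic frequencies too; in this class two molecules become one; each reaction energy is the difference between the separate, relaxed molecules of the two sides: what the product side has, less what the reactant side has. This step has an electronic reaction energy of -64.3 kcal/mol; with zero-point energy it stands at -60.4 kcal/mol: a correction of +3.9 kcal/mol. Every vibration keeps some energy even at absolute zero, its zero-point energy; where two molecules join, part of their translation and rotation turns into new vibrations, which add to the product side's zero-point energy. Leaving the class aside and counting all 22,029 computed steps in which two molecules become one, none larger than 28 non-hydrogen atoms, the median of the corrections is +4.5 kcal/mol and four in five fall between +3.4 kcal/mol and +5.6 kcal/mol; without a class to go by, the estimate is the electronic reaction energy plus 4.5 kcal/mol, give or take 1.1 kcal/mol. That margin comes from the classes counted, most of them cycloadditions, and holds less often outside them. Narrowed to this class (137 counted steps) the median correction is +4.4 kcal/mol and four in five fall between +4.0 kcal/mol and +4.7 kcal/mol; the step told here stands under that range. For a further step of the class: add 4.4 kcal/mol to its electronic reaction energy to obtain the one with zero-point energy; margin 0.4 kcal/mol, that range's farthest reach from its median; neither margin says how accurate a reaction energy is at this level: each measures the spread of the correction. On this step the coarser rule gives -59.8 kcal/mol against -60.4 kcal/mol computed: 0.6 kcal/mol apart, inside the coarser rule's margin of 1.1 kcal/mol. The class's rule yields -64.3 kcal/mol plus 4.4 kcal/mol, that is -59.9 kcal/mol, and leaves 0.5 kcal/mol to the computed -60.4 kcal/mol: outside the class's margin of 0.4 kcal/mol; on this step the class's rule is the closer of the two.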